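`C[Se@@:9](=[O:7])[CH2:4][CH2:2]c1ccoc1`

Se9 carries three groups as drawn: a methyl group, the oxygen O7 on a double bond, and the methylene carbon C4. Next to C4 stands C2, a second methylene carbon, and C2 bears a furan ring. The whole step is drawn as `C[Se@@:9](=[O:7])[CH2:4][CH2:2]c1ccoc1>>C[Se:9][OH:7].c1cc([CH:2]=[CH2:4])co1`.

The step drawn here, read from left to right, is a selenoxide syn elimination.

What is the starting molecule? It is `C[Se@@:9](=[O:7])[CH2:4][CH2:2]c1ccoc1`, one neutral molecule with no formal charges as drawn. A chain of two carbons, C4 and C2, links the selenium to the ring. The furan ring has five atoms, four carbons and one oxygen. The chain is attached at a ring carbon that has no bond to the ring oxygen. The selenium is drawn as a stereocentre, and H2 is one of the two hydrogens on C2.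

Which bonds are lost? Two bonds break. H2-C2 breaks, which takes one hydrogen from the carbon that bears the ring. C4-Se9 breaks, which separates the selenium from the chain.

Which bonds are gained? One new bond forms, H2-O7. Between the two chain carbons, C2-C4 rises to a double bond.

What stands on the right-hand side? Two molecules stand there, `C[Se:9][OH:7]` and `[CH2:4]=[CH:2]c1ccoc1`. In the selenium product, O7 now bears the former H2, and Se9 keeps its methyl group and is joined to O7 by a single bond. The other product is a vinylfuran: C2 now bears one hydrogen and the ring, and C4 is a methylene end with two hydrogens.

Both barriers count from the reactant at its lowest located minimum, at B3LYP-D3(BJ)/def2-SVP, with geometries and harmonic frequencies of that level, as an ideal gas at 298.15 K and 1 atm; in this class one molecule passes through the saddle point.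

A Gibbs free energy of activation adds to the electronic barrier the changes in zero-point energy, thermal enthalpy and, times minus the temperature, entropy.

The barrier goes from 19.6 kcal/mol in electronic energy to 15.5 kcal/mol in free energy: by -4.1 kcal/mol.

One molecule keeps its translation and nearly all its rotation: the entropy term alone comes to -0.4 kcal/mol.

Four in five of 69 counted reactions of the class show a correction from -4.3 kcal/mol to -3.0 kcal/mol, median -3.6 kcal/mol; here it lies inside that range.

For a further reaction of the class: its electronic barrier less 3.6 kcal/mol, margin 0.7 kcal/mol: enough in at least four of five counted reactions.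

19.6 kcal/mol less 3.6 kcal/mol leaves 16.0 kcal/mol; computed: 15.5 kcal/mol; the gap, 0.5 kcal/mol, lies inside the margin.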